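Two bonds change in `C(c1ccc(OC)cc1)c1onc(c1C(Nc1cc(ccc1)-c1ccccc1)=O)[O-:8].[Br:6][CH2:7]C=C>>O=C(c1c([O:8][CH2:7]C=C)noc1Cc1ccc(OC)cc1)Nc1cc(-c2ccccc2)ccc1.[Br-:6]`: O8-C7 forms and C7-Br6 breaks. The drawing shows a displacement of halide from an alkyl halide by an aryloxide.

In the substrate, O8 carries the formal negative charge and is bonded to a carbon of a five-membered ring, which holds one oxygen and one nitrogen next to each other. In the allyl bromide, C7 is a methylene carbon bonded to Br6 and to the vinyl group. In the products, O8 is bonded to C7, and Br6 stands alone as bromide with the negative charge.

How high is the saddle point between these two sides? Does that height depend on the kind of energy quoted? Does it depend on what the count begins from?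

Take the height first. Barriers start from the separated molecules, as gas-phase electronic energy, if nothing else is said. The geometries and energies stem from OrbMol v2, a neural network potential. This step carries a barrier of 4.6 kcal/mol, in electronic energy, above the separated molecules. The barrier belongs to one starting conformer.

What becomes of this figure once vibrations enter the energy? The treatment of low modes after Grimme gives each vibration an entropy between that of a harmonic oscillator and that of a free rotor, closer to the rotor the softer the vibration, while zero-point energy and enthalpy stay harmonic. With that treatment this step carries a barrier of 18.3 kcal/mol, in free energy (1 atm, 298 K, Grimme's treatment of low modes), above the separate molecules. The barrier measured from the separated molecules rises by 13.7 kcal/mol when free energy is used instead of electronic energy.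

Does the count change when the two partners are taken as one pair? For that pair the calculation gives a barrier of 16.4 kcal/mol, in electronic energy, above the complex of both partners. Counting from the complex of the two partners instead of the separate molecules adds 11.8 kcal/mol to the electronic barrier. Beside it stands a barrier of 16.9 kcal/mol, in free energy, above the complex of both partners. The potential was fitted to ωB97M-V with def2-TZVPD.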